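`COC(=O)[C:9]1=[C:7](F)[C@@H:1]2CC[C@H:5]1[C:8]2=[O:2]>>COC(=O)[C:9]1=[CH:5]CC[CH:1]=[C:7]1F.[C-:8]#[O+:2]`

`COC(=O)[C:9]1=[C:7](Br)[C@@H:1]2CC[C@H:5]1[C:8]2=[O:2]>>COC(=O)[C:9]1=[CH:5]CC[CH:1]=[C:7]1Br.[C-:8]#[O+:2]`

As drawn, from left to right, either reaction is a cheletropic loss of carbon monoxide from a cyclic ketone to a diene.

Same in the fluoro member and the bromo member: the skeleton, a six-membered carbon ring spanned by a one-carbon bridge. That bridge is the ketone carbon C8, double-bonded to O2 and joined to the bridgehead carbons C1 and C5. Two links run between the bridgeheads: two methylene groups on one side, the double bond C7-C9 on the other. C9 is bonded to C5 and carries the methyl ester group. Same bond changes in each member too. Two bonds break, C1-C8 and C5-C8, and none forms. C8 departs with O2, and C8-O2 rises to a triple bond. In the remaining ring, C1-C7 and C9-C5 each rise to a double bond, while C7-C9 drops to a single bond. The one group that differs sits on C7: fluorine in the fluoro member, bromine in the bromo member. C7 belongs to neither breaking bond. It is directly bonded to C1, which loses its bond to C8, and it lies two bonds away from C8. Each member gives carbon monoxide and a cyclohexadiene that keeps the ester on C9 and its halogen on C7.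

The geometries come from B3LYP-D3(BJ)/def2-SVP for both kinds of energy, the harmonic frequencies from the same level; the numbers compared are barriers at B3LYP-D3(BJ)/def2-SVP in the gas phase; at 1.0 kcal/mol or less a gap counts as too close to call; the zero of both barriers is the reactant at its lowest located minimum; zero-point-corrected means that the zero-point energy of the harmonic vibrations is added to the electronic energy.

In electronic energy, the fluoro member has a barrier of 33.8 kcal/mol and the bromo member one of 35.4 kcal/mol: the fluoro member has the lower one, by 1.6 kcal/mol.

The fluoro member comes to a barrier of 31.1 kcal/mol in the zero-point-corrected energy, the bromo member to one of 32.7 kcal/mol: the fluoro member has the lower one, by 1.6 kcal/mol.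

With the change of the kind of energy the fluoro member's barrier moves by -2.7 kcal/mol and the bromo member's by -2.7 kcal/mol; the gap, the bromo member's barrier less the fluoro member's, stays at +1.6 kcal/mol: no move, to the tenth.

Among 320 counted pairs that 264 reactions of the class form, the median size of a barrier's move is 2.6 kcal/mol, that of a gap's move 0.1 kcal/mol; 0.2 kcal/mol or less holds for eight of ten gaps; the order that is called in electronic energy, in 131 pairs, stands in the zero-point-corrected energy in 125, is turned round in none and is too close to call in 6; this pair is among those counted.

As for a further pair of this class, the gap in the zero-point-corrected energy is usually found within 0.2 kcal/mol of the gap in electronic energy; a barrier by itself moves by 2.6 kcal/mol in the median, at least twice as far as a gap (0.1 kcal/mol); none of these numbers says how accurate the harmonic treatment is.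

For this pair the gap's move is 0.0 kcal/mol: within the 0.2 kcal/mol of eight in ten; the pair's order holds: the fluoro member has the lower barrier in electronic energy and in the zero-point-corrected energy.

How often such an estimate holds was counted on some computed cases of the class; for further cases it may hold less often.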